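`C[Si](C)(C)[C@H:7]1[C:6](=O)[CH:1]=[C:4]1F>>C[Si](C)(C)/[CH:7]=[C:4](/F)[CH:1]=[C:6]=O`

`CC(=O)[C:4]1=[CH:1][C:6](=O)[C@@H:7]1[Si](C)(C)C>>CC(=O)/[C:4]([CH:1]=[C:6]=O)=[CH:7]/[Si](C)(C)C`

The pair shown is made of two reactions of a single class: from left to right as drawn, an electrocyclic ring opening of a cyclobutenone to a vinylketene each time.

The fluoro member and the acetyl member differ in one group, the one on C4: a fluorine atom in the fluoro member and an acetyl group, bound through its carbonyl carbon, in the acetyl member. On the left-hand side of each reaction stands a four-membered ring of C1, C4, C7 and C6. C6 carries the ring carbonyl oxygen, C1 and C4 share the ring double bond, and C7 bears a hydrogen and the trimethylsilyl group. On the right-hand side stands an open chain, with C7, C4, C1 and C6 in a row and the ketene unit at its C6 end. The changes between the two sides are the same in both members. The C6-C7 bond breaks, and the ring is gone. C1-C4 drops to a single bond. C4-C7 rises to a double bond, and C6-C1 rises to a double bond. On the right-hand side C6 carries two double bonds, one to C1 and one to oxygen. The changed group sits directly on C4 on each side, an atom whose bonds change. In the ring, C4 is bonded to C7, one end of the broken bond; in the chain, C4 is the inner carbon joined to C1 and C7.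

The four numbers rest on the structures optimised at B3LYP-D3(BJ)/def2-SVP; lower means further towards the negative; at 1.0 kcal/mol or less apart, two reaction energies are too close to call; neither the kind of energy nor the medium changes: each number is an electronic reaction energy in the gas phase; right-hand side less left-hand side, taken between the reactant and the product, each at its lowest located minimum: that is either member's reaction energy.

At B3LYP/def2-SVP, -5.1 kcal/mol is computed as the reaction energy of the fluoro member, -3.6 kcal/mol as that of the acetyl member: the fluoro member is lower in reaction energy by 1.5 kcal/mol.

The reaction energies at B3LYP-D3(BJ)/def2-SVP are -4.6 kcal/mol (the fluoro member) and -3.8 kcal/mol (the acetyl member); the two differ by 0.8 kcal/mol: too close to call.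

The acetyl member's reaction energy less the fluoro member's equals the energy of an exchange on paper, in which the acetyl member's reaction runs forwards and the fluoro member's backwards.

Between B3LYP/def2-SVP and B3LYP-D3(BJ)/def2-SVP the shifts in reaction energy are +0.5 kcal/mol for the fluoro member, -0.2 kcal/mol for the acetyl member; the difference reads +1.5 kcal/mol at B3LYP/def2-SVP and +0.8 kcal/mol at B3LYP-D3(BJ)/def2-SVP and so changes by 0.7 kcal/mol.

For this class the count runs over 350 pairs, which draw on 307 reactions: this change of level shifts a reaction energy by 0.6 kcal/mol and the difference within a pair by 0.4 kcal/mol, median sizes; in eight pairs out of ten the difference changes by at most 0.8 kcal/mol; for the 253 pairs that can be ranked at B3LYP/def2-SVP, the ranking at B3LYP-D3(BJ)/def2-SVP is the same in 238, reversed in none and too close to call in 15; this pair is part of that count.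

If a further pair from the class is to be judged, carry the difference at B3LYP/def2-SVP over unchanged; eight times out of ten the difference at B3LYP-D3(BJ)/def2-SVP lies within 0.8 kcal/mol of that; in 238 of the 253 ranked pairs the lower member stays the same; the 0.4 kcal/mol of a difference compares with 0.6 kcal/mol for a reaction energy on its own: larger, though not double; whether either level is right in itself, these counts do not say.

In this pair the difference changes by 0.7 kcal/mol, within the rule's 0.8 kcal/mol; the ranking that can be given at B3LYP/def2-SVP, with the fluoro member lower, is too close to call at B3LYP-D3(BJ)/def2-SVP.

How often such an estimate holds was counted on some computed cases of the class; for further cases it may hold less often.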